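In `c1c(N2CCN(CC(Nc3n[nH]c4c3ccc[n:9]4)=O)CC2)cccc1.[CH3:7][Br:2]>>c1cc[n+:9](c2[nH]nc(c12)NC(CN1CCN(c2ccccc2)CC1)=O)[CH3:7].[Br-:2]`, C7 is a methyl carbon bearing Br2, and N9 is a ring nitrogen with two ring neighbours and no hydrogen. One neighbour of N9 is a ring-fusion carbon, which also bears the ring nitrogen that carries hydrogen; the other neighbour is a ring carbon with one hydrogen. The substrate fuses a five-membered ring to a six-membered ring, and an amide nitrogen on the five-membered ring links through a carbonyl group and a methylene group to a piperazine ring with a phenyl group. As drawn, the step is an SN2 attack on an alkyl halide by the ring nitrogen of a pyridine-type heteroarene. The bond N9-C7 forms and C7-Br2 breaks; in the product N9 bears the methyl group and a positive formal charge, and Br2 is bromide. How high is the saddle point between these two sides? How many numbers can that height take, and what separates them?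

Throughout, gas-phase electronic energy is meant, counted from the separate molecules, if nothing else is said. OrbMol v2 (a neural network potential) supplied energies and geometries. The step has a 28.8 kcal/mol barrier above the separated molecules, in electronic energy. Beside the electronic energy stands the free energy with low modes treated after Grimme. That treatment places each vibration between an oscillator and a free rotor, and the softer the vibration, the closer to the rotor. The same saddle point then carries a 41.0 kcal/mol barrier above the separate molecules, in free energy (low modes treated after Grimme, 298 K, 1 atm). Free energy in place of electronic energy raises the barrier measured from the isolated molecules by 12.2 kcal/mol. The path was followed from one initial conformer.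

What happens when the zero of the count moves? The same saddle point also carries a 30.9 kcal/mol barrier above the two partners' complex, in electronic energy. Set beside the first number, the electronic barrier is 2.1 kcal/mol higher from the partners' complex than from the separate molecules. The second kind of energy has its counterpart at this zero as well, a 33.5 kcal/mol barrier above the complex of both partners, in free energy. The potential imitates ωB97M-V in def2-TZVPD.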